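Start with what sits on the reacting atoms in the drawing: `C[C:3]([CH3:10])=[C:5](C)[N-:6][N+:9]#[C:8]c1ccc(Br)cc1>>C[C:3](=[CH2:10])/[C:5](C)=[N:6]\[N:9]=[CH:8]\c1ccc(Br)cc1`. On the left, C8 carries a para-bromophenyl ring and is joined to N9, with no hydrogen on it, while C10 is a methyl carbon on C3, and C3 bears a second methyl group. The step drawn here, read from left to right, is a [1,6] shift of hydrogen from a methyl group, cis to the dipole on the far carbon of the vinyl group, to the nitrile carbon of an N-vinyl nitrile imine, giving an azine. This shift is one of two rival steps of this nitrile imine, and this calculation does not show it to beat the other, ring closure to a 4H-pyrazole.

The reactant is a neutral molecule with two formal charges: N6 bears the minus charge and N9 the plus charge. Its chain of six atoms runs from C10 through C3, C5, N6 and N9 to C8, and the hydrogen moves between the two ends of that chain. C3 and C5 are joined by a double bond, and C5 also carries a methyl group. The product is the azine, drawn with no formal charges. Its C8 bears the former H10 beside the aryl ring, and C10 is now a terminal methylene group with two hydrogens. The new bond on the product side is H10-C8, and the bond that is gone is H10-C10: H10 passes from C10 to C8. Other bonds of the chain change in the drawing too. C10-C3 rises to a double bond, C3-C5 drops to a single bond, and C5-N6 rises to a double bond. N9-C8 is drawn as a triple bond in the reactant and as a double bond in the product. In the product, C5 carries its methyl group and an isopropenyl group whose inner carbon is C3.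

A reaction energy is the difference between the reactant and the product, each at its lowest located minimum; the two levels differ in how the energy is computed, not in the structures: the geometries are those of B3LYP-D3(BJ)/def2-SVP; the comparison is of electronic energies in the gas phase. The reaction energy of this step is -25.0 kcal/mol at M06-2X/def2-TZVP, -30.1 kcal/mol at ωB97M-V/def2-TZVP: a shift of -5.1 kcal/mol. Among the 99 steps counted for this class, shifts run from -5.1 kcal/mol to -2.9 kcal/mol in eight cases of ten, with a median of -3.7 kcal/mol; among those counted, this step lies at the lower end of that span. As to a further step of the class, the reaction energy at ωB97M-V/def2-TZVP is estimated as the one at M06-2X/def2-TZVP less 3.7 kcal/mol, usually to within 1.4 kcal/mol (how far that span reaches from its median); that margin is on the change of level alone. This step by the rule: -25.0 kcal/mol less 3.7 kcal/mol comes to -28.7 kcal/mol, where ωB97M-V/def2-TZVP gives -30.1 kcal/mol; the two values lie 1.4 kcal/mol apart, inside the margin; taken over unchanged, the value at M06-2X/def2-TZVP would lie 5.1 kcal/mol from the one at ωB97M-V/def2-TZVP.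

How often such an estimate holds was counted on some computed cases of the class; for further cases it may hold less often.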